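`C[C@@H:9]([CH3:5])[Se@@:6](c1ccc(C(F)(F)F)cc1)=[O:1]`

Take `CC(C)[Se@](=O)c1ccc(C(F)(F)F)cc1`. Selenium here carries three groups: an oxygen atom, an isopropyl group and an aryl ring. In the labels used below, the selenium is Se6 and its oxygen is O1. Se6 is bonded to C9, the carbon of the isopropyl group that carries one hydrogen and two other carbons. One of those two carbons is C5, a methyl carbon, and one of its hydrogens is H5. The reacting atoms are therefore O1, Se6, C9, C5 and H5. The aryl ring stands on Se6 and has no bond that changes.

What happens to these atoms? The reaction as drawn is `C[C@@H:9]([CH3:5])[Se@@:6](c1ccc(C(F)(F)F)cc1)=[O:1]>>C[CH:9]=[CH2:5].FC(F)(F)c1ccc([Se:6][OH:1])cc1`. H5 passes from C5 to O1: H5-O1 forms and H5-C5 breaks. C9-Se6 breaks in the same step, C5-C9 rises to a double bond, and Se6-O1 drops to a single bond. The products are the alkene `[CH2:5]=[CH:9]C` and `[OH:1][Se:6]c1ccc(C(F)(F)F)cc1`, in which selenium keeps its aryl ring and O1 carries the former H5 as a hydroxyl group. All four members go through these same bond changes, with the same labels.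

Where do the members differ? Only in one group on the aryl ring, para to the ring carbon bonded to Se6. The four reactants are `CC(C)[Se@](=O)c1ccc(C(F)(F)F)cc1` with a trifluoromethyl group, `Cc1ccc([Se@@](=O)C(C)C)cc1` with a methyl group, `CC(C)[Se@@](=O)c1ccc(Cl)cc1` with chlorine and `CC(C)[Se@](=O)c1ccc(F)cc1` with fluorine. This group is bonded to none of the reacting atoms. As drawn, the members fall into two pairs. The trifluoromethyl and methyl groups join the ring through a carbon atom, which bears three fluorines in one case and three hydrogens in the other. The chloro and fluoro members have a single halogen atom bonded to the ring.

What should that distant group do to the barrier? The forecaster pictured the aryl-selenium fragment as a leaving group that would take up negative character at selenium. The forecaster reasoned that a group drawing electron density out of the ring should ease that departure, and that a donating group should do the opposite. The forecaster expected that the trifluoromethyl group would give the lowest barrier as the strongest withdrawer of the four. The forecaster judged that chloro would come next because chlorine would withdraw and donate only weakly. The forecaster argued that fluorine would donate considerably more into the ring than chlorine, so that its net effect would be close to neutral and its barrier would lie above that of chloro. The methyl group was expected to be a net donor and should give the highest barrier of the four.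

How high is the climb in each member? Energies are given in electronic energy at ωB97M-V/def2-TZVP//B3LYP-D3(BJ)/def2-SVP in the gas phase, unless something else is named, and a barrier is counted from the minimum at the reactant end of the path. The blind forecast that the barriers would rise in the order the trifluoromethyl member, the chloro member, the fluoro member and the methyl member stays open: the calculation does not settle it: in rising order of the barrier in electronic energy above the minimum at the reactant end of the path at ωB97M-V/def2-TZVP//B3LYP-D3(BJ)/def2-SVP in the gas phase: the trifluoromethyl member, 25.4 kcal/mol, and the chloro member, 25.8 kcal/mol, and the methyl member, 26.0 kcal/mol, and the fluoro member, 26.1 kcal/mol, about the same. The series covers a range of 0.7 kcal/mol between the lowest and the highest value of the barrier in electronic energy above the minimum at the reactant end of the path at ωB97M-V/def2-TZVP//B3LYP-D3(BJ)/def2-SVP in the gas phase in the series.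

What about the energy of the whole step, from reactant to products? For the pair joined through carbon, the calculation assigns a reaction energy of -2.6 kcal/mol in electronic energy between the minima at the two ends of the path at ωB97M-V/def2-TZVP//B3LYP-D3(BJ)/def2-SVP in the gas phase for the trifluoromethyl member. Beside it stands a reaction energy of -1.5 kcal/mol in electronic energy between the minima at the two ends of the path at ωB97M-V/def2-TZVP//B3LYP-D3(BJ)/def2-SVP in the gas phase for the methyl member. The pair with a halogen on the ring brings a reaction energy of -1.9 kcal/mol in electronic energy between the minima at the two ends of the path at ωB97M-V/def2-TZVP//B3LYP-D3(BJ)/def2-SVP in the gas phase for the chloro member. Its partner comes with a reaction energy of -1.4 kcal/mol in electronic energy between the minima at the two ends of the path at ωB97M-V/def2-TZVP//B3LYP-D3(BJ)/def2-SVP in the gas phase for the fluoro member.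

What does the transition state look like? The bond orders are of Wiberg's kind, in the IAO basis and the charges are IAO charges, at B3LYP-D3(BJ)/def2-SVP. The transition state is central in all four members. The optimised structures have H5-O1 at 1.34 Å and H5-C5 at 1.29 Å and C9-Se6 at 2.56 Å at the transition state of the trifluoromethyl member, and H5-O1 at 1.32 Å and H5-C5 at 1.30 Å and C9-Se6 at 2.54 Å at the transition state of the methyl member. The two members with a halogen on the ring have H5-O1 at 1.33 Å and H5-C5 at 1.30 Å and C9-Se6 at 2.55 Å at the transition state of the chloro member, and H5-O1 at 1.33 Å and H5-C5 at 1.30 Å and C9-Se6 at 2.55 Å at the transition state of the fluoro member.

How do the bonds to the moving hydrogen compare within each member? At the transition state of the trifluoromethyl member, H5-C5 and H5-O1 are about equally far along, and at the transition state of the chloro member, H5-C5 and H5-O1 are about equally far along. For the fluorine compound, H5-C5 and H5-O1 are about equally far along at the transition state of the fluoro member. At the transition state of the methyl member, H5-C5 and H5-O1 are about equally far along, and C9-Se6 and H5-C5 are about equally far along at the transition state of the methyl member.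

Which charges do the two atoms of the selenium-oxygen unit carry at this point? At selenium the calculation has Se6 with a charge of 0.70 e at the transition state of the trifluoromethyl member, beside Se6 with a charge of 0.69 e at the transition state of the methyl member. The halogen pair shows Se6 with a charge of 0.69 e at the transition state of the chloro member and Se6 with a charge of 0.69 e at the transition state of the fluoro member. The oxygen that receives the hydrogen comes with O1 with a charge of -0.72 e at the transition state of the trifluoromethyl member and O1 with a charge of -0.72 e at the transition state of the methyl member. For the halogen pair there stand O1 with a charge of -0.72 e at the transition state of the chloro member and O1 with a charge of -0.72 e at the transition state of the fluoro member.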